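What could anyone know about this step before a single calculation? A forecaster had the drawn structures, the bonds that change, the level and the medium. It had no energy, no length and no bond order. The drawing is this: `FC(F)[CH2:1][OH:8].CC/[CH:5]=[N:4]/C>>FC(F)[CH:1]=[O:8].CC[CH2:5][NH:4]C`. The step drawn here, read from left to right, is an uncatalysed transfer of two hydrogens from an alcohol to an imine. Partner A is `[OH:8][CH2:1]C(F)F`, which bears C1, H8, H1 and O8, and partner B is `CC/[CH:5]=[N:4]/C`, which bears N4 and C5.

What can be read off the drawing? Two bonds form, H1-C5 and H8-N4, and two break, H1-C1 and O8-H8. C1-O8 rises to a double bond, and C5-N4 drops to a single bond. C1 carries a difluoromethyl group, C5 carries an ethyl group and N4 carries a methyl group. The drawing leaves open the price of all this and the shape of the saddle point between the two sides.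

The forecaster reasoned that the barrier should be set by the need to move hydride and proton together across a cyclic arrangement with charge separation. The difluoromethyl group should pull electron density away from C1 and make the departure of H1 harder. The forecaster expected the step to be endothermic in electronic energy, because a weakened fluorinated aldehyde would be made at the expense of a comfortable alcohol. The forecaster concluded that an endothermic step should give a late transition state. The proton should then already be close to N4, and O8-H8 should be considerably stretched. The hydride should likewise have moved toward C5.

Each of these claims needs a number, and the numbers need a convention. One convention comes first: the setting, unless another is named: electronic energy, ωB97M-V/def2-TZVP//B3LYP-D3(BJ)/def2-SVP, the gas phase, with a barrier measured from the separated molecules. What separates the two sides of the drawing in energy? The calculation arrives at a reaction energy of 5.3 kcal/mol in electronic energy between the separate, relaxed molecules of the two sides at ωB97M-V/def2-TZVP//B3LYP-D3(BJ)/def2-SVP in the gas phase.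

How high is the climb between them, and how much does the figure depend on the method? On the geometries optimised at B3LYP-D3(BJ)/def2-SVP, the saddle point's and those of the minima on both sides, the barrier in electronic energy above the separated molecules in the gas phase comes to 16.9 kcal/mol at B3LYP-D3(BJ)/def2-SVP, 22.5 kcal/mol at B3LYP-D3(BJ)/def2-TZVP, 24.9 kcal/mol at M06-2X/6-31G(d), 25.5 kcal/mol at ωB97X-D/def2-TZVP and 27.6 kcal/mol at ωB97M-V/def2-TZVP. The blind forecast of 38.0 kcal/mol for the barrier in electronic energy above the separated molecules at ωB97M-V/def2-TZVP//B3LYP-D3(BJ)/def2-SVP in the gas phase turned out 10.4 kcal/mol too high.

Does the medium move the figure? The barrier, counted from the separated molecules, moves by 0.7 kcal/mol on the way from the gas phase into the SMD (solvation model based on density) continuum model of acetonitrile, at B3LYP-D3(BJ)/def2-SVP, in electronic energy: the two values count as about the same. The barrier, counted from the separated molecules, moves by 0.5 kcal/mol on the way from the gas phase into the SMD (solvation model based on density) continuum model of toluene, at B3LYP-D3(BJ)/def2-SVP, in electronic energy: the two values count as about the same.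

Where does the energy of reaching the saddle point go? The electronic distortion energy of partner A at B3LYP-D3(BJ)/def2-SVP in the gas phase, 83.0 kcal/mol, is larger than that of partner B, 11.8 kcal/mol. The two distorted partners then meet with an electronic interaction energy of -77.9 kcal/mol between the two distorted partners at the transition state at B3LYP-D3(BJ)/def2-SVP in the gas phase.

The shape of the saddle point is the next thing to establish, and it needs a scale of its own: by bond order is meant the Wiberg bond order in the IAO basis, by charge the IAO charge, at B3LYP-D3(BJ)/def2-SVP. How far has each bond come? Take H8: the calculation finds O8-H8 with a bond order of 0.19 at the transition state and H8-N4 with a bond order of 0.70. O8-H8 has made 75% of its change in bond order, and H8-N4 has made 73% of its change in bond order. Now take H1: the optimised structure has H1-C1 with a bond order of 0.60 and H1-C5 with a bond order of 0.30. H1-C1 has made 36% of its change in bond order, and H1-C5 has made 33% of its change in bond order. On average the four forming and breaking bonds stand at 55% of their change in bond order. The blind forecast that the transition state would be late does not hold: this is a central transition state.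

What of the sequence along the way? Along the path O8-H8 changes before H1-C1, and along the path H8-N4 changes before H1-C5.

There remain the distances themselves, bond by bond. For the bond that H8 gives up, the path has O8-H8 at 0.99 Å at the reactant end of the path and O8-H8 at 1.52 Å at the transition state. The forecast of 1.25 Å for O8-H8 turned out 0.27 Å too short. For H1, the saddle point has H1-C1 at 1.26 Å and H1-C5 at 1.55 Å. The bond that H8 takes up remains, and its final distance comes with H8-N4 at 1.02 Å at the product end of the path. At the saddle point the structure has H8-N4 at 1.09 Å at the transition state. The forecast of 1.22 Å for H8-N4 turned out 0.13 Å too long.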